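`C1COC([C:1]#[N+:3][S-:7])O1.CC/[CH:4]=[N:5]/C`

Two bonds have to be made here, C1-C4 and S7-N5, and the whole job is written as `C1COC([C:1]#[N+:3][S-:7])O1.CC/[CH:4]=[N:5]/C>>CC[C@H:4]1[C:1](C2OCCO2)=[N:3][S:7][N:5]1C`. C1-N3 is drawn triple on the left and double on the right, and C4-N5 drops to a single bond.

Take the partners one at a time. In `[S-:7][N+:3]#[C:1]C1OCCO1` the chain runs from C1 through N3 to S7, with the positive charge drawn on N3 and the negative charge on S7. C1 also carries a saturated ring, and both oxygens of that ring are bonded to the ring carbon attached to C1. In `CC/[CH:4]=[N:5]/C` C4 is the imine carbon, with an ethyl group and a hydrogen on it, and N5 is the imine nitrogen, with a methyl group on it.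

The product `CC[C@H:4]1[C:1](C2OCCO2)=[N:3][S:7][N:5]1C` carries a new five-membered ring, made of two carbons, two nitrogens and one sulfur. In that ring C1 is bonded to C4 and doubly bonded to N3, N3 is bonded to S7, S7 to N5, and N5 to C4. The ethyl group stays on C4, the methyl group on N5 and the oxygen ring on C1.

The step drawn here, read from left to right, is a 1,3-dipolar cycloaddition of a nitrile sulfide to an imine. This way round is one of two ways in which these two partners could add; calculation alone does not settle which way such partners take in an experiment.

The bonds to watch are C1-C4 and S7-N5. For everything below, the level is B3LYP-D3(BJ)/def2-SVP in the gas phase, the energies are given in electronic energy and a barrier is counted from the complex of the two partners, unless something else is named. In what follows, the bond orders are of Wiberg's kind, in the IAO basis.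

Follow the pairs C1 with C4 and S7 with N5 along the path. The point at 2% of the stretch of the path in which the bonds change has an electronic energy at B3LYP-D3(BJ)/def2-SVP in the gas phase of 9.4 kcal/mol above the complex of the two partners, with 2.57 Å for C1-C4 (bond order 0.06), 2.93 Å for S7-N5 (0.05).

Where does the transition state lie? The transition state lies at 42% of the stretch of the path in which the bonds change.

What does it cost to reach that point? The climb comes out as a barrier of 16.7 kcal/mol in electronic energy above the complex of the two partners at B3LYP-D3(BJ)/def2-SVP in the gas phase. Beside it stands a barrier of 20.4 kcal/mol in electronic energy above the complex of the two partners at ωB97M-V/def2-TZVP//B3LYP-D3(BJ)/def2-SVP in the gas phase.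

How much of the change in the two new bonds has been made by then? The two forming bonds have made 34% of their change in bond order at the transition state, on average: by that measure (under 40% early, over 60% late) it is early; where it lies on the way, in per cent of the stretch, is another measure. Along the path the bonds change in one stage.

Back to the pairs C1 with C4 and S7 with N5, now beyond the transition state. The point at 51% of the stretch of the path in which the bonds change has an electronic energy at B3LYP-D3(BJ)/def2-SVP in the gas phase of 15.3 kcal/mol above the complex of the two partners, with 1.98 Å for C1-C4 (bond order 0.54), 2.49 Å for S7-N5 (0.42).

The point at 51% of that stretch is not the path's end: its energy stands 39.4 kcal/mol above the minimum at the product end of the path. The step has a -24.1 kcal/mol reaction energy in electronic energy between the minima at the two ends of the path at B3LYP-D3(BJ)/def2-SVP in the gas phase. With the geometries unchanged, a better level, ωB97M-V/def2-TZVP, gives this step a reaction energy of -34.4 kcal/mol.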